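The question is what "the barrier" of one saddle point means when several correct numbers can be quoted for it. In the reaction `CN(C)/[CH:9]=[CH:1]/[CH:3]=[CH2:5].FC(F)[CH:4]=[O:7]>>CN(C)[C@@H:9]1[CH:1]=[CH:3][CH2:5][O:7][C@@H:4]1C(F)F`, the dimethylamino group sits on C9, one end of the chain of C9, C1, C3 and C5, and the other end, C5, is a bare methylene end. The difluoromethyl group sits on C4, the carbonyl carbon, which is bonded to O7.

Reading the two sides, C9-C4 forms and C5-O7 forms, and these two new bonds close a six-membered ring holding O7. C1-C3 rises to a double bond, while C9-C1 drops to a single bond, C3-C5 drops to a single bond and C4-O7 drops to a single bond. As drawn, from left to right, this step is a hetero-Diels-Alder reaction of a diene with a heterodienophile. At the transition state the reacting atoms form a ring of six atoms, and its shape is endo, with the difluoromethyl group as the reference.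

How high is this saddle point, and how does the answer move with the kind of energy and with the level? The setting, unless another is named: electronic energy, ωB97M-V/def2-TZVP//B3LYP-D3(BJ)/def2-SVP, the gas phase, with a barrier measured from the separated molecules. The step then carries a barrier of 23.5 kcal/mol at ωB97M-V/def2-TZVP//B3LYP-D3(BJ)/def2-SVP in the gas phase, in electronic energy, above the separated molecules.

What happens as the energy terms come in one by one? With the zero-point term included, the calculation arrives at a barrier of 25.9 kcal/mol at ωB97M-V/def2-TZVP//B3LYP-D3(BJ)/def2-SVP in the gas phase, in electronic energy with zero-point energy, above the separated molecules. Enthalpy comes next, with a barrier of 24.7 kcal/mol at ωB97M-V/def2-TZVP//B3LYP-D3(BJ)/def2-SVP in the gas phase, in enthalpy, above the separated molecules. The harmonic free energy brings a barrier of 40.2 kcal/mol at ωB97M-V/def2-TZVP//B3LYP-D3(BJ)/def2-SVP in the gas phase, in free energy (harmonic, 1 atm), above the separated molecules. Handling the low modes separately brings a barrier of 40.5 kcal/mol at ωB97M-V/def2-TZVP//B3LYP-D3(BJ)/def2-SVP in the gas phase, in free energy (low modes after Grimme, 1 atm), above the separated molecules.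

For a dissolved species, the standard state of a free energy is the fixed concentration at which every species is taken to stand, and a free energy of activation between separated molecules depends on that choice. On that footing the harmonic free energy comes to a barrier of 38.4 kcal/mol at ωB97M-V/def2-TZVP//B3LYP-D3(BJ)/def2-SVP in the gas phase, in free energy (harmonic, 1 M), above the separated molecules, and the low-mode treatment comes to a barrier of 38.6 kcal/mol at ωB97M-V/def2-TZVP//B3LYP-D3(BJ)/def2-SVP in the gas phase, in free energy (low modes after Grimme, 1 M), above the separated molecules.

What do other levels give when the geometries stay as they are? Back in electronic energy, level after level on the same structures (the saddle point and the minima on both sides, from B3LYP-D3(BJ)/def2-SVP), the barrier in electronic energy above the separated molecules in the gas phase reads 16.7 kcal/mol at B3LYP-D3(BJ)/def2-SVP, 17.1 kcal/mol at M06-2X/6-31G(d), 14.8 kcal/mol at PBE0-D3(BJ)/def2-SVP and 23.5 kcal/mol at ωB97M-V/def2-TZVP. Measured against the geometry's own level, going from B3LYP-D3(BJ)/def2-SVP to M06-2X/6-31G(d)//B3LYP-D3(BJ)/def2-SVP, in electronic energy in the gas phase, moves the barrier, counted from the separated molecules, by 0.4 kcal/mol: the two values count as about the same. In the other comparison, going from B3LYP-D3(BJ)/def2-SVP to PBE0-D3(BJ)/def2-SVP//B3LYP-D3(BJ)/def2-SVP, in electronic energy in the gas phase, lowers the barrier, counted from the separated molecules, by 1.9 kcal/mol.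

Where does the step lead? The step shows a -14.8 kcal/mol reaction energy at B3LYP-D3(BJ)/def2-SVP in the gas phase, in electronic energy, between the minima at the two ends of the path. The calculation also finds a -19.0 kcal/mol reaction energy at ωB97M-V/def2-TZVP//B3LYP-D3(BJ)/def2-SVP in the gas phase, in electronic energy, between the minima at the two ends of the path.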